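What can be said about the barrier of this rearrangement before anything is computed for the molecule itself? The drawings come first.

The reactant is `CN[C@H](N)[C@@H](C)OO`, with labels `C[NH:8][C@H:5](N)[C@@H:1](C)[O:4]O`. C1 and C5 are neighbouring carbon atoms. C1 carries the hydroperoxy group through O4, and C5 carries the methylamino group through N8. The product is `C[NH:8][C@@H:1](C)[C@H:5](N)[O:4]O`, in which the two groups have changed places. Which bonds must change for that? C1-N8 forms and C5-O4 forms, while C1-O4 breaks and C5-N8 breaks. The reacting atoms C1, O4, C5 and N8 make up a ring of four atoms at the transition state.

To which set of computed reactions does such a swap belong, and what do its members share?

The class is defined by the bonds that form and break (C1-N8 and C5-O4 form, and C1-O4 and C5-N8 break), by one reactant molecule and by the RGD1 data set, computed anew at B3LYP-D3(BJ)/def2-SVP; nothing else is shared by rule. The numbers of the class are counted over the 52 reactions of this class from the RGD1 data set that we have computed anew, each with a path of our own that joins its two ends.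

What do the saddle points of that set look like on the nitrogen side? Counted over them, one finds a median C1-N8 length of 1.69 Å at the transition states of the class and a median C5-N8 length of 1.68 Å; toward the compact end there is a 10th-percentile C1-N8 length of 1.56 Å. And on the oxygen side? The stretched end of the spread is marked by a 90th-percentile C5-O4 length of 2.43 Å and a 90th-percentile C1-O4 length of 2.44 Å.

What does the card say for this molecule when it is left aside? For the bonds to nitrogen, the class card's estimate of 1.69 Å for C1-N8 at the transition state, made without this reaction, came out 0.03 Å too long, and the class card's estimate of 1.68 Å for C5-N8 at the transition state, made without this reaction, came out 0.07 Å too long. For the bonds to oxygen, the class card's estimate of 2.27 Å for C5-O4 at the transition state, made without this reaction, came out 0.24 Å too short, and the class card's estimate of 2.32 Å for C1-O4 at the transition state, made without this reaction, came out 0.02 Å too short.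

Where do the four atoms stand at this reaction's own saddle point? The optimised structure has lengths of 1.66 Å for C1-N8 and 2.51 Å for C5-O4 and 2.34 Å for C1-O4 and 1.61 Å for C5-N8 at the transition state. Of the two distances to O4, C5-O4 at the transition state, 2.51 Å, is longer than C1-O4, 2.34 Å.

How far has each bond come along? For this question, the bond orders are of Wiberg's kind, in the IAO basis, at B3LYP-D3(BJ)/def2-SVP. On the oxygen side, at the transition state, C5-O4 is less advanced than C1-O4. On the nitrogen side, C1-N8 is further along than C5-N8 at the transition state. Across the ring, at the transition state, C1-N8 is less advanced than C1-O4, and C5-N8 is further along than C5-O4 at the transition state. As to the place on the path, the transition state is central.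

Now the energies can be asked for, and a convention is needed: unless something else is named, an energy here is an electronic energy at ωB97M-V/def2-TZVP on geometries from B3LYP-D3(BJ)/def2-SVP in the gas phase, and a barrier is counted from the minimum at the reactant end of the path.

How high do barriers of this set lie? The anchor is a median barrier of the class of 80.5 kcal/mol in electronic energy above the minimum at the reactant end of the path. It is a median of the set; this reaction's own barrier is a separate number and comes further on.

How well does such a card work as an estimator among its own reactions? The count yields a mean absolute error of 4.8 kcal/mol for the card's own estimate of the barrier in electronic energy (the median of the other members), each member left out in turn.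

What does it give for the present swap? Here the class card's estimate of 80.6 kcal/mol for the barrier in electronic energy above the minimum at the reactant end of the path at ωB97M-V/def2-TZVP//B3LYP-D3(BJ)/def2-SVP in the gas phase, made without this reaction, came out 15.3 kcal/mol too high.

And what does the calculation on the molecule itself find? From reactant to product it gives a reaction energy of -1.4 kcal/mol in electronic energy between the minima at the two ends of the path at ωB97M-V/def2-TZVP//B3LYP-D3(BJ)/def2-SVP in the gas phase. The climb to the four-atom ring comes out as a barrier of 65.3 kcal/mol in electronic energy above the minimum at the reactant end of the path at ωB97M-V/def2-TZVP//B3LYP-D3(BJ)/def2-SVP in the gas phase.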